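`CC(C)/[CH:5]=[S+:4]/[O-:1].C/[CH:2]=[CH:3]/c1ccco1>>CC(C)[C@@H:5]1[S:4][O:1][C@H:2](C)[C@H:3]1c1ccco1`

`CC(C)/[CH:5]=[S+:4]/[O-:1].C/[CH:2]=[CH:3]/C(F)(F)F>>CC(C)[C@H:5]1[S:4][O:1][C@@H:2](C)[C@@H:3]1C(F)(F)F`

As drawn, from left to right, either reaction is a 1,3-dipolar cycloaddition of a sulfine (a thiocarbonyl oxide) to an alkene.

What stays the same in both reactions is the sulfine, along with the methyl end of the alkene. In the sulfine, C5 carries an isopropyl group and one hydrogen and is double-bonded to S4, which bears the formal positive charge; S4 is joined to O1, which bears the formal negative charge. The partner in each case is a trans-disubstituted alkene whose double bond runs between C2 and C3, with a methyl group on C2. Two new bonds arise in both members: C5-C3 forms at one end of the sulfine and O1-C2 forms at the other. C5-S4 drops to a single bond, C3-C2 drops to a single bond, and the formal charges on S4 and O1 disappear. As drawn, no atom leaves either molecule. One group is changed, and it stands directly on C3, an atom that gains a bond. In the 2-furyl member, C3 carries a furan ring, joined through the ring carbon next to the ring oxygen; in the trifluoromethyl member, C3 carries a carbon with three fluorine atoms. Each product is a saturated five-membered ring running S4, O1, C2, C3, C5 and back to S4, with the isopropyl group on C5, the methyl group on C2 and the changed group on C3.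

Either member's barrier starts from the separated molecules; the level and the medium stay the same throughout: B3LYP-D3(BJ)/def2-SVP, in the gas phase; no structure is optimised anew for the other kind of energy: geometries and harmonic frequencies are those of B3LYP-D3(BJ)/def2-SVP; gaps of 1.0 kcal/mol or less are left uncalled; the zero-point-corrected energy is the electronic energy plus the zero-point energy of the harmonic vibrations. The members are compared by their endo transition states, and the exo ones are left out. Endo and exo go by the alkene's methyl group here, and not by its trifluoromethyl or aryl group. In electronic energy the calculation gives 7.8 kcal/mol for the 2-furyl member and 5.8 kcal/mol for the trifluoromethyl member: the trifluoromethyl member has the lower barrier, by 2.0 kcal/mol. The barriers in the zero-point-corrected energy are 9.1 kcal/mol for the 2-furyl member and 7.2 kcal/mol for the trifluoromethyl member; the trifluoromethyl member's is the lower by 1.9 kcal/mol. Going from electronic energy to the zero-point-corrected energy, the barrier of the 2-furyl member moves by +1.3 kcal/mol, that of the trifluoromethyl member by +1.4 kcal/mol; the trifluoromethyl member's barrier less the 2-furyl member's makes a gap of -2.0 kcal/mol before the change and of -1.9 kcal/mol after, a move of 0.1 kcal/mol. Among 436 counted pairs that 356 reactions of the class form, by size, the median move is 1.5 kcal/mol for a barrier and 0.1 kcal/mol for a gap, and eight gaps of ten move by 0.3 kcal/mol or less; where the gap is called in electronic energy, in 297 pairs, the order holds in the zero-point-corrected energy in 288, turns in none and is too close to call in 9; this pair is one of those counted. If a further pair of this class is in question, the gap in the zero-point-corrected energy is estimated as the gap in electronic energy, plus or minus 0.3 kcal/mol in eight cases of ten; a barrier by itself moves by 1.5 kcal/mol in the median, at least twice as far as a gap (0.1 kcal/mol); these numbers leave aside how near the harmonic treatment comes to the truth. This pair's gap moves by 0.1 kcal/mol, within the allowance of 0.3 kcal/mol; and the order stands: the lower barrier is the trifluoromethyl member's in electronic energy and in the zero-point-corrected energy.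

How often such an estimate holds was counted on some computed cases of the class; for further cases it may hold less often.

Oxidised sulfur needs a larger basis than def2-SVP. Outside that comparison, on the same geometries, the more reliable ωB97M-V/def2-TZVP gives electronic barriers of 18.8 kcal/mol for the 2-furyl member and 17.6 kcal/mol for the trifluoromethyl member.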